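`C1CC12[CH:8]=[CH:6][CH:9]=[CH:7]2.COC(=O)OC[CH:2]=[O:4]`

The bonds to be made are C8-C2 and C7-O4, in the step `C1CC12[CH:8]=[CH:6][CH:9]=[CH:7]2.COC(=O)OC[CH:2]=[O:4]>>COC(=O)OC[C@H:2]1[C@H:8]2C3(CC3)[C@H:7]([CH:9]=[CH:6]2)[O:4]1`. As drawn, no bond breaks outright. C2-O4 drops to a single bond. C8-C6 drops to a single bond, C9-C7 drops to a single bond, and C6-C9 rises to a double bond.

Which atoms meet? C8 and C7 are the two ring carbons joined to the spiro carbon of the cyclopropane ring. C2 is the aldehyde carbon, joined to a methylene that carries the methyl carbonate group, and O4 is the aldehyde oxygen. As drawn, from left to right, this step is a hetero-Diels-Alder reaction of a diene with a heterodienophile.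

Where do the structures come from? The saddle point and the minima on both sides were optimised at B3LYP-D3(BJ)/def2-SVP, and every other level here is a single point on those geometries. At the saddle point the reacting atoms form a ring of six atoms, and the shape is exo. Here the level is B3LYP-D3(BJ)/def2-SVP in the gas phase, energies are told in electronic energy and a barrier is measured from the separated molecules, save where something else is named.

What does each change of level do to the barrier on these structures? First the basis set alone is changed: in electronic energy in the gas phase, the change from B3LYP-D3(BJ)/def2-SVP to B3LYP-D3(BJ)/def2-TZVP//B3LYP-D3(BJ)/def2-SVP raises the barrier, counted from the separated molecules, by 4.3 kcal/mol. A different functional on that basis set comes next: in electronic energy in the gas phase, the change from B3LYP-D3(BJ)/def2-SVP to M06-2X/def2-TZVP//B3LYP-D3(BJ)/def2-SVP raises the barrier, counted from the separated molecules, by 5.8 kcal/mol. A third functional on that basis set gives the next entry: in electronic energy in the gas phase, the change from B3LYP-D3(BJ)/def2-SVP to ωB97M-V/def2-TZVP//B3LYP-D3(BJ)/def2-SVP raises the barrier, counted from the separated molecules, by 4.1 kcal/mol. The remaining level has a functional and a basis set of its own: in electronic energy in the gas phase, the change from B3LYP-D3(BJ)/def2-SVP to ωB97X-D/6-311+G(d,p)//B3LYP-D3(BJ)/def2-SVP raises the barrier, counted from the separated molecules, by 4.0 kcal/mol.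

How high, then, is the barrier at each level? Taking the levels in the same order, level after level on the same structures (the saddle point and the minima on both sides, from B3LYP-D3(BJ)/def2-SVP), the barrier in electronic energy above the separated molecules in the gas phase reads 16.6 kcal/mol at B3LYP-D3(BJ)/def2-SVP, 20.9 kcal/mol at B3LYP-D3(BJ)/def2-TZVP, 22.4 kcal/mol at M06-2X/def2-TZVP, 20.7 kcal/mol at ωB97M-V/def2-TZVP and 20.6 kcal/mol at ωB97X-D/6-311+G(d,p).

What separates the two sides of the reaction at each level? The geometry's own level gives a reaction energy that comes to -8.9 kcal/mol between the separate, relaxed molecules of the two sides, in electronic energy at B3LYP-D3(BJ)/def2-SVP in the gas phase. With the basis set alone changed, the calculation arrives at a reaction energy that comes to -1.9 kcal/mol between the separate, relaxed molecules of the two sides, in electronic energy at B3LYP-D3(BJ)/def2-TZVP//B3LYP-D3(BJ)/def2-SVP in the gas phase. The second functional on that basis set gives a reaction energy that comes to -8.8 kcal/mol between the separate, relaxed molecules of the two sides, in electronic energy at M06-2X/def2-TZVP//B3LYP-D3(BJ)/def2-SVP in the gas phase. The third gives a reaction energy that comes to -10.9 kcal/mol between the separate, relaxed molecules of the two sides, in electronic energy at ωB97M-V/def2-TZVP//B3LYP-D3(BJ)/def2-SVP in the gas phase. The remaining level closes the series with a reaction energy that comes to -9.5 kcal/mol between the separate, relaxed molecules of the two sides, in electronic energy at ωB97X-D/6-311+G(d,p)//B3LYP-D3(BJ)/def2-SVP in the gas phase.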